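On the alkyne side of this reaction, `[CH:7]#[C:4]Cc1ccccn1`, the reacting atoms are the two carbons of the triple bond, C4 and C7. C7 stands at the end of the chain and carries one hydrogen of its own. C4 carries no hydrogen and is joined to a methylene group. That methylene group links the alkyne to a pyridine ring, a ring of six atoms, one of them nitrogen, and it is bonded to the ring carbon next to the ring nitrogen. The partner is diimide, `[NH:6]=[NH:2]`: two nitrogen atoms, N2 and N6, joined by a double bond, with H2 on N2 and H6 on N6 and no other substituent. Both of these hydrogens pass to the alkyne, each to a different carbon. At one end, H6-N6 breaks and H6-C7 forms; at the other, N2-H2 breaks and H2-C4 forms. Two bonds thus form and two break. C7-C4, a triple bond in the alkyne, drops to a double bond. N6-N2, a double bond in diimide, rises to the triple bond of dinitrogen, `[N:6]#[N:2]`, which leaves as a separate molecule. The organic product is `[CH2:7]=[CH:4]Cc1ccccn1`. In it, C4 carries the former H2 and the methylene group, and C7 carries the former H6 beside its original hydrogen, so the chain ends in a methylene end. The pyridine ring and the linking methylene group stay on C4 as drawn, and the ring nitrogen is bonded as it was in the alkyne.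

This reaction's class has a card, which rests on 43 reactions of our own computing; each is, as drawn, a diimide reduction of an alkyne, and has a path that joins its two ends; all of them pair diimide in its cis form with ethyne or another terminal alkyne. Energies are electronic energies at ωB97M-V/def2-TZVP//B3LYP-D3(BJ)/def2-SVP in the gas phase; a barrier counts from the separated molecules. On the card the middle eight tenths of the barriers run from 2.1 kcal/mol to 3.9 kcal/mol, around a median of 3.4 kcal/mol. As an estimate for a member left out, the median of the others has a mean absolute error of 0.6 kcal/mol; for 95% of the members it lies within two kcal/mol. For this reaction the estimate, the median of the other members, is 3.4 kcal/mol. Computed for this reaction itself, the barrier is 4.1 kcal/mol. That lies over the upper end of the span of the card's middle eight tenths. The estimate is 0.7 kcal/mol too low; this miss is about as large as the card's mean error, 0.6 kcal/mol. At the saddle point, H6-C7 measures 1.67 Å to 1.75 Å in eight of ten of the card's reactions, 1.72 Å by the card's estimate and 1.69 Å in the calculation; H2-C4 measures 1.72 Å to 1.78 Å in eight of ten of the card's reactions, 1.75 Å by the card's estimate and 1.72 Å in the calculation; H6-N6 measures 1.11 Å to 1.13 Å in eight of ten of the card's reactions, 1.11 Å by the card's estimate and 1.12 Å in the calculation; N2-H2 measures 1.10 Å to 1.11 Å in eight of ten of the card's reactions, 1.11 Å by the card's estimate and 1.11 Å in the calculation. By how far its bonds have changed, this is an early transition state.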